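The reactant `N#C[CH2:8][O:2][CH:4]=[O:1]` is a formate ester. The formyl carbon C4 carries the hydrogen H4, a double bond to O1 and a single bond to the ester oxygen O2. On the other side of O2 stands C8, which bears the hydrogen H8, one further hydrogen and a cyano group. The products are `[H][H]`, `[C-:4]#[O+:1]` and `N#C[CH:8]=[O:2]`, three closed-shell fragments from one molecule. To reach them, C4-H4 breaks, C8-H8 breaks and C4-O2 breaks, while H4-H8 forms. In the drawn structures O2-C8 rises to a double bond and C4-O1 rises to a triple bond. The reacting atoms H4, C4, O2, C8 and H8 make up a ring of five atoms at the transition state.

A forecaster who saw only these structures argued along the following lines. It reasoned that two strong bonds from carbon to hydrogen would have to be given up while the bond between the two hydrogens was still weak, so the barrier should be costly. The forecaster thought that the cyano group on C8 would trim this cost somewhat. The forecaster held that C4-H4 would be the weakest of the breaking bonds (a mistake, since C8-H8, next to both the cyano group and an oxygen, is weaker in the reactant) and would have to reach across the ring, so it expected C4-H4 to change before H4-H8. The forecaster pictured the carbon-oxygen cleavage as a distinct second phase, which would give a path in two stages. The forecaster judged the process to be strongly uphill with the hydrogens displaced a long way, so it expected a late transition state.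

Two conventions are needed for following the path. On energies, what follows is electronic energy at B3LYP-D3(BJ)/def2-SVP in the gas phase wherever nothing else is named, with each barrier counted from the minimum at the reactant end of the path. On the bonds, bond orders are Wiberg bond orders in the IAO basis and charges are IAO charges.

Near the reactant end, the things to look at are the gap between the two hydrogens across the ring and the ester linkage at C4. In the calculation, 4% into the stretch of the path in which the bonds change, the electronic energy at B3LYP-D3(BJ)/def2-SVP in the gas phase stands at 19.4 kcal/mol above the minimum at the reactant end of the path; H4-H8 is 1.75 Å long (bond order 0.01), C4-H4 is 1.12 Å long (0.88), C8-H8 is 1.11 Å long (0.90), C4-O2 is 1.63 Å long (0.85).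

What is the height of the climb from there? The calculation gives a 69.7 kcal/mol barrier in electronic energy above the minimum at the reactant end of the path at B3LYP-D3(BJ)/def2-SVP in the gas phase. On the same geometries it gives a 72.5 kcal/mol barrier in electronic energy above the minimum at the reactant end of the path at ωB97M-V/def2-TZVP//B3LYP-D3(BJ)/def2-SVP in the gas phase. On the height, the blind forecast of 68.0 kcal/mol for the barrier in electronic energy above the minimum at the reactant end of the path at B3LYP-D3(BJ)/def2-SVP in the gas phase came out 1.7 kcal/mol too low, which counts as a hit.

Where along the bond changes does this summit stand? According to the calculation, the transition state lies at 49% of the stretch of the path in which the bonds change. On its position, the blind forecast that the transition state would be late holds: judged by how far the bond changes have come, the transition state is late.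

The next question is whether the four bonds go one by one. For the two bonds from carbon to hydrogen the calculation finds that along the path C8-H8 and C4-H4 change together. On the sequence the forecaster committed to, the blind forecast that C4-H4 would change before H4-H8 along the path stays open: the calculation does not settle it. On the shape of the path as a whole, the forecast that the path would run in two stages does not hold: the path runs in one stage.

What remains is the product end, where the points of interest are the separation within the new dihydrogen unit and the distances that still tie C4 to its former neighbours. There, 97% into the stretch of the path in which the bonds change, the electronic energy at B3LYP-D3(BJ)/def2-SVP in the gas phase stands at 51.9 kcal/mol above the minimum at the reactant end of the path; H4-H8 is 0.76 Å long (bond order 0.93), C4-H4 is 2.14 Å long (0.04), C8-H8 is 2.38 Å long (0.02), C4-O2 is 2.20 Å long (0.10).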